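`C/[C:6]([CH3:3])=[CH:8]/[CH:1]=[N:4]/C1CC1>>C[C:6](=[CH2:3])/[CH:8]=[CH:1]\[NH:4]C1CC1`

`C/[C:6]([CH3:3])=[CH:8]/[CH:1]=[N:4]/Cc1ccccc1>>C[C:6](=[CH2:3])/[CH:8]=[CH:1]\[NH:4]Cc1ccccc1`

Each of the two reactions drawn here, read from left to right, is a [1,5] sigmatropic shift of hydrogen from a methyl group, cis to the imine carbon and facing the lone pair of nitrogen, to the nitrogen of a 1-azadiene, giving a dienamine.

The single change between the two structures is the group on N4: a cyclopropyl group in the cyclopropyl member, a benzyl group in the benzyl member. Everything else in the two reactants is drawn alike. In each, N4 is double-bonded to C1, C1 is joined to C8, and C8 is double-bonded to C6, which gives the azadiene chain N4, C1, C8, C6. C6 carries two methyl groups; C3 is the carbon of one of them, and H3 is one of its three hydrogens. The cyclopropyl group is a three-membered carbon ring joined to N4 through one ring carbon; the benzyl group is a methylene joined to N4 and to a phenyl ring. In both members H3-N4 forms and H3-C3 breaks. C3-C6 rises to a double bond, C8-C1 rises to a double bond, C6-C8 drops to a single bond and C1-N4 drops to a single bond. The changed group sits on N4, an atom that gains a bond. Each product is a dienamine in which N4 bears the former H3, the changed group and C1, and C6 keeps its remaining methyl group.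

At 1.0 kcal/mol or less a gap counts as too close to call; both members' barriers are counted from the reactant at its lowest located minimum; both kinds of energy are computed on one set of geometries, optimised at B3LYP-D3(BJ)/def2-SVP, with the harmonic frequencies from there; all barriers here come from one level, B3LYP-D3(BJ)/def2-SVP, in the gas phase; a free energy here means 298.15 K and an ideal gas at 1 atm for every molecule.

In electronic energy, the cyclopropyl member has a barrier of 28.6 kcal/mol and the benzyl member one of 25.7 kcal/mol; the benzyl member's is the lower by 2.9 kcal/mol.

In free energy one finds a barrier of 26.4 kcal/mol for the cyclopropyl member and of 24.2 kcal/mol for the benzyl member: the two lie 2.2 kcal/mol apart, and the benzyl member has the lower barrier.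

Going from electronic energy to free energy, the barrier of the cyclopropyl member moves by -2.2 kcal/mol, that of the benzyl member by -1.5 kcal/mol; the gap between the two, counted as the benzyl member's barrier less the cyclopropyl member's, changes from -2.9 kcal/mol to -2.2 kcal/mol, by 0.7 kcal/mol.

Taking the counted pairs of the class together, 59 pairs of 47 reactions, the same change of the kind of energy moves a barrier by 1.9 kcal/mol in the median and a pair's gap by 0.4 kcal/mol, sizes without sign; eight of ten gaps move by 0.9 kcal/mol or less; of the 44 pairs whose gap is called in electronic energy, the order in free energy is the same in 44, the reverse in none and too close to call in none; this pair is one of those counted.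

When a further pair of the class is taken up, the gap in electronic energy stands for the gap in free energy, give or take 0.9 kcal/mol in eight cases of ten; the barriers themselves move at least twice as far: 1.9 kcal/mol in the median against 0.4 kcal/mol; none of these numbers says how accurate the harmonic treatment is.

This pair's gap moves by 0.7 kcal/mol, within the allowance of 0.9 kcal/mol; the pair's order holds: the benzyl member has the lower barrier in electronic energy and in free energy.

How often such an estimate holds was counted on some computed cases of the class; for further cases it may hold less often.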